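`O=C[C:8](C[CH2:9][C:7](=O)[OH:3])=[O:2]`

Study notes on one step. Groups on the reacting atoms: C8 is a ketone carbon carrying an aldehyde group, with the oxygen O2 double-bonded to it. C7 is a carboxylic acid carbon, with O3 as its hydroxyl oxygen and H3 as the acidic hydrogen. C9 is the methylene that holds C7, and a second methylene links C9 to C8. The reaction as drawn: `O=C[C:8](C[CH2:9][C:7](=O)[OH:3])=[O:2]>>O=C[C:8]1([OH:2])C[CH2:9]1.O=[C:7]=[O:3]`.

Reading the two sides: C9-C8 forms and O2-H3 forms, while C9-C7 breaks and O3-H3 breaks. C7-O3 rises to a double bond, and C8-O2 drops to a single bond. The product side has carbon dioxide and a three-membered carbon ring with a hydroxyl and an aldehyde group on one carbon. The reacting atoms form a ring of six atoms at the transition state.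

From these structures the forecaster reasoned that the two heavy-atom events would be out of step. It reasoned that C9-C7 cleavage would lead and that ring closure with proton transfer would come in a second phase past the single transition state, so the path should run in two stages. The forecaster argued that the O3-H3 lengthening and the O2-H3 shortening should fall in the same window, because the proton shift would be tied to O2 taking up charge. The forecaster pictured a transition state marked by partial C9-C7 cleavage with the ring still open, and that should place it roughly midway between the two ends. The forecaster reasoned that the barrier height would be set by closing the ring during the loss of carbon dioxide.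

Now the path itself. What follows is electronic energy at B3LYP-D3(BJ)/def2-SVP in the gas phase wherever nothing else is named, with each barrier counted from the minimum at the reactant end of the path. Bond orders are Wiberg bond orders in the IAO basis. The atoms to watch on the climb are C9 and H3: 24% into the stretch of the path in which the bonds change, the electronic energy at B3LYP-D3(BJ)/def2-SVP in the gas phase stands at 40.9 kcal/mol above the minimum at the reactant end of the path; C9-C8 is 2.06 Å long (bond order 0.17), O2-H3 is 1.43 Å long (0.20), C9-C7 is 1.80 Å long (0.76), O3-H3 is 1.02 Å long (0.66).

Where does the transition state lie? The transition state comes at 41% of the stretch of the path in which the bonds change. The blind forecast that the transition state would be central holds: judged by how far the bond changes have come, the transition state is central.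

How high is the transition state? The calculation gives a 51.9 kcal/mol barrier in electronic energy above the minimum at the reactant end of the path at B3LYP-D3(BJ)/def2-SVP in the gas phase. Beside it stands a 55.2 kcal/mol barrier in electronic energy above the minimum at the reactant end of the path at ωB97M-V/def2-TZVP//B3LYP-D3(BJ)/def2-SVP in the gas phase. The blind forecast of 52.0 kcal/mol for the barrier in electronic energy above the minimum at the reactant end of the path at B3LYP-D3(BJ)/def2-SVP in the gas phase came out 0.1 kcal/mol too high, which counts as a hit.

Do O2-H3 and C9-C7 move as a pair? Along the path O2-H3 and C9-C7 change together. The blind forecast that the two bonds would change together along the path is left without a verdict here. On the form of the path, the forecast that the path would run in two stages does not hold: the path runs in one stage.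

Back to C9 and H3: 100% into the stretch of the path in which the bonds change, the electronic energy at B3LYP-D3(BJ)/def2-SVP in the gas phase stands at 19.2 kcal/mol above the minimum at the reactant end of the path; C9-C8 is 1.58 Å long (bond order 0.86), O2-H3 is 0.96 Å long (0.80), C9-C7 is 2.48 Å long (0.03), O3-H3 is 1.74 Å long (0.07). At 100% of that stretch the path is not yet at its end: the energy there lies 12.0 kcal/mol above the minimum at the product end of the path. The calculation ends on a reaction energy in electronic energy between the minima at the two ends of the path at B3LYP-D3(BJ)/def2-SVP in the gas phase that comes to 7.2 kcal/mol.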